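Notes to self, the bonds to make and break in `[CH3:1][OH:3].CC(C)[N:6]=[CH2:8]>>[CH2:1]=[O:3].CC(C)[NH:6][CH3:8]`: H1-C8 and H3-N6 on the making side, H1-C1 and O3-H3 on the breaking side.

The step drawn here, read from left to right, is an uncatalysed transfer of two hydrogens from an alcohol to an imine.

The alcohol `[CH3:1][OH:3]` is methanol, with H1 among the three hydrogens on C1 and H3 on O3. The imine `[CH2:8]=[N:6]C(C)C` has an isopropyl group on N6 and a double bond from N6 to C8, a methylene carbon. H1 leaves C1 and passes to C8, and H3 leaves O3 and passes to N6. C1-O3 rises to a double bond and C8-N6 drops to a single bond. The products are formaldehyde `[CH2:1]=[O:3]` and the amine `[CH3:8][NH:6]C(C)C`, where N6 bears the former H3, the isopropyl group and C8, now a methyl carbon.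

Each barrier stands above the separated molecules; the structures are the gas-phase ones throughout, and a solvent model is laid on them in single-point calculations; the barriers told here are electronic energies, all at B3LYP-D3(BJ)/def2-SVP. For this step a barrier of 18.3 kcal/mol in the gas phase stands beside one of 19.1 kcal/mol in a conductor-like polarizable continuum model of toluene; the shift with the change of medium is +0.8 kcal/mol. Across the 167 steps counted in this class, eight of ten shifts lie from +0.4 kcal/mol to +1.1 kcal/mol, around a median of +0.8 kcal/mol; this step is one of the counted; it lies within that span. For a further step that belongs to this class, the class's rule gives that step's barrier in the conductor-like model of toluene as the one in the gas phase plus 0.8 kcal/mol; the margin that goes with the estimate is 0.4 kcal/mol (so far does the span reach from its median); the margin is on the shift alone, not on how true the continuum model is. For the step at hand, 18.3 kcal/mol plus 0.8 kcal/mol gives 19.1 kcal/mol, the very value computed in the conductor-like model of toluene, to the tenth; the barrier in the gas phase, left as it is, lies 0.8 kcal/mol from the value computed in the conductor-like model of toluene. This step's gas-phase barrier is better taken from ωB97M-V/def2-TZVP, which on the same geometries gives 30.1 kcal/mol.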